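Exam question: follow the step `C[C:1](C)([NH:5][NH:3]O)[CH3:7]>>C[C-:1](C)/[NH+:5]=[N:3]\O.[CH4:7]` along its path and state which bonds change, where the transition state lies, and what the step costs in energy.

Start with the structures as drawn. C1 is a quaternary carbon: it carries three methyl groups and N5. One of these methyl groups holds the reacting carbon C7, and the other two stay on C1 on both sides of the drawing. N5 is bonded to C1, to N3 and to one hydrogen. N3 carries a hydroxyl group and H3. The atoms between C7 and N3 are C1 and N5. On the product side stand two species. One is methane, which contains C7 and H3. The other keeps the two remaining methyl groups on C1 and the hydroxyl group on N3, and it is drawn with a formal negative charge on C1, a formal positive charge on N5 and a double bond between the two nitrogens. Three bonds on the list concern the moving atoms: C7-H3 forms, C1-C7 breaks and N3-H3 breaks. The step therefore carries H3 from N3 to C7 and takes C7 off C1.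

From these structures one would expect a difficult step. The forecaster reasoned, mistakenly, that C1 would have no conjugation to carry a negative charge, although in the drawn product C1 is conjugated with the double bond between the two nitrogens. It judged that the methyl group would leave neither as a stable anion nor as a stable radical. It argued that the hydroxyl group would do little beyond slightly acidifying H3. The forecaster concluded that the barrier would be very high. It argued that the separated charges of the product would go unscreened and expected a strongly uphill reaction. It therefore expected a late transition state that would closely resemble the product.

The sequence of events was a further matter. The forecaster pictured the hydrogen transfer as a single event. It expected N3-H3 to loosen while C7-H3 tightened at the same rate. It expected the cleavage of C1-C7 to begin first, so that the methyl group would be detached before it collected H3. The forecaster concluded that a single transition state would be crossed on a path of two stages, with cleavage first and hydrogen transfer second.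

Now the path itself, taken from the reactant end. For all that comes, the level is B3LYP-D3(BJ)/def2-SVP in the gas phase and the energies are given in electronic energy, unless something else is named; a barrier is counted from the minimum at the reactant end of the path. Bond orders are Wiberg bond orders in the IAO basis and charges are IAO charges. The three bonds to look at are C7-H3, C1-C7 and N3-H3. In the calculation, at 5% of the stretch of the path in which the bonds change the electronic energy at B3LYP-D3(BJ)/def2-SVP in the gas phase is 29.8 kcal/mol above the minimum at the reactant end of the path, with C7-H3 at 2.00 Å (bond order 0.03), C1-C7 at 1.94 Å (0.87), N3-H3 at 1.01 Å (0.87).

Next comes the top of the climb. Where on the path does the transition state lie? The transition state lies at 62% of the stretch of the path in which the bonds change. What do the three bonds look like at that point? At 62% of the stretch of the path in which the bonds change the electronic energy at B3LYP-D3(BJ)/def2-SVP in the gas phase is 66.6 kcal/mol above the minimum at the reactant end of the path, with C7-H3 at 1.42 Å (bond order 0.46), C1-C7 at 2.44 Å (0.33), N3-H3 at 1.28 Å (0.48). The calculation assigns the step a 66.6 kcal/mol barrier in electronic energy above the minimum at the reactant end of the path at B3LYP-D3(BJ)/def2-SVP in the gas phase. Beside it stands a 73.9 kcal/mol barrier in electronic energy above the minimum at the reactant end of the path at ωB97M-V/def2-TZVP//B3LYP-D3(BJ)/def2-SVP in the gas phase. The blind forecast of 75.0 kcal/mol for the barrier in electronic energy above the minimum at the reactant end of the path at B3LYP-D3(BJ)/def2-SVP in the gas phase lies 8.4 kcal/mol over the calculated value. Concerning the place of the saddle point on the path, the blind forecast that the transition state would be late does not hold: judged by how far the bond changes have come, the transition state is central.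

How do the three bonds move along the stretch? C1-C7 reaches half of its change at 55% of the stretch of the path in which the bonds change; C7-H3 reaches half of its change at 63% of that stretch; N3-H3 reaches half of its change at 63% of that stretch. Regarding the shape of the path, the blind forecast that the path would run in two stages does not hold: along the path the bonds change in one stage. The forecast that the two bonds would change together along the path is left without a verdict here.

Beyond the transition state, the same three bonds are the ones to read. At 76% of the stretch of the path in which the bonds change the electronic energy at B3LYP-D3(BJ)/def2-SVP in the gas phase is 57.1 kcal/mol above the minimum at the reactant end of the path, with C7-H3 at 1.12 Å (bond order 0.81), C1-C7 at 2.50 Å (0.10), N3-H3 at 1.61 Å (0.15). At 76% of that stretch the path is not yet at its end: the energy there lies 34.0 kcal/mol above the minimum at the product end of the path. The calculation gives a 23.1 kcal/mol reaction energy in electronic energy between the minima at the two ends of the path at B3LYP-D3(BJ)/def2-SVP in the gas phase. With the geometries unchanged, a better level, ωB97M-V/def2-TZVP, gives this step a reaction energy of +32.5 kcal/mol.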